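I start from the bonds in `c1ccc([N+:7](=[CH2:4])[O-:1])cc1.Brc1ccc([C:3]#[CH:5])cc1>>Brc1ccc([C:3]2=[CH:5][CH2:4][N:7](c3ccccc3)[O:1]2)cc1`. C4-C5 has to form, and O1-C3 has to form. No bond on the drawing breaks. In the first partner, C4 carries two hydrogens and is double-bonded to N7, which also bears the phenyl ring and O1. C4-N7 drops to a single bond. In the second partner, C3 carries the bromophenyl ring and C5 carries the hydrogen. C5-C3 is drawn triple in `[CH:5]#[C:3]c1ccc(Br)cc1` and double in `Brc1ccc([C:3]2=[CH:5][CH2:4][N:7](c3ccccc3)[O:1]2)cc1`. I follow the atoms round: O1, C3, C5, C4, N7, and back to O1. That makes a new ring of five atoms. In the reactant, N7 has a formal plus charge and O1 a formal minus charge. The product as drawn has neither. The step drawn here, read from left to right, is a 1,3-dipolar cycloaddition of a nitrone to an alkyne.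

Now my questions. How high does the saddle point stand above the two molecules? Which kind of energy am I quoting when I call a number the barrier? How far does that number move from one kind to the next? Where does the step end?

I pin down my convention before I take any number. Here the level is ωB97M-V/def2-TZVP//B3LYP-D3(BJ)/def2-SVP in the gas phase, energies are told in electronic energy and a barrier is measured from the separated molecules, save where something else is named. I begin with the bare electronic energy. The climb comes to a barrier of 8.9 kcal/mol in electronic energy above the separated molecules at ωB97M-V/def2-TZVP//B3LYP-D3(BJ)/def2-SVP in the gas phase.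

I take the kinds of energy in turn and commit to each figure before moving on. Zero-point energy is my next stop, and there I write down a barrier of 9.6 kcal/mol in electronic energy with zero-point energy above the separated molecules at ωB97M-V/def2-TZVP//B3LYP-D3(BJ)/def2-SVP in the gas phase. The barrier, counted from the separated molecules, moves by 0.7 kcal/mol when electronic energy with zero-point energy takes the place of electronic energy at B3LYP-D3(BJ)/def2-SVP in the gas phase: the two values count as about the same.

The enthalpy of activation is the heat that must go in, at constant pressure, to carry the separated molecules to the saddle point. For this step I note a barrier of 9.4 kcal/mol in enthalpy above the separated molecules at ωB97M-V/def2-TZVP//B3LYP-D3(BJ)/def2-SVP in the gas phase. The barrier, counted from the separated molecules, moves by 0.5 kcal/mol when enthalpy takes the place of electronic energy at B3LYP-D3(BJ)/def2-SVP in the gas phase: the two values count as about the same.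

Then I turn to free energy, with harmonic modes. The climb now reads as a barrier of 21.1 kcal/mol in free energy (harmonic, 1 atm) above the separated molecules at ωB97M-V/def2-TZVP//B3LYP-D3(BJ)/def2-SVP in the gas phase. The barrier, counted from the separated molecules, rises by 12.2 kcal/mol when free energy (harmonic, 1 atm) takes the place of electronic energy at B3LYP-D3(BJ)/def2-SVP in the gas phase.

The low modes are my next item. Treating them separately, I write down a barrier of 23.0 kcal/mol in free energy (low modes after Grimme, 1 atm) above the separated molecules at ωB97M-V/def2-TZVP//B3LYP-D3(BJ)/def2-SVP in the gas phase. The barrier, counted from the separated molecules, rises by 14.1 kcal/mol when free energy (low modes after Grimme, 1 atm) takes the place of electronic energy at B3LYP-D3(BJ)/def2-SVP in the gas phase.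

The standard state is my final switch. For the harmonic treatment I note a barrier of 19.2 kcal/mol in free energy (harmonic, 1 M) above the separated molecules at ωB97M-V/def2-TZVP//B3LYP-D3(BJ)/def2-SVP in the gas phase. For the treatment of low modes I note a barrier of 21.1 kcal/mol in free energy (low modes after Grimme, 1 M) above the separated molecules at ωB97M-V/def2-TZVP//B3LYP-D3(BJ)/def2-SVP in the gas phase.

Now I go to the end of the path. The step has a reaction energy of -48.2 kcal/mol in electronic energy between the minima at the two ends of the path at ωB97M-V/def2-TZVP//B3LYP-D3(BJ)/def2-SVP in the gas phase. The path shows a reaction energy of -46.6 kcal/mol in electronic energy between the minima at the two ends of the path at B3LYP-D3(BJ)/def2-SVP in the gas phase.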